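Which bonds have to be made and which broken? Read them off the reaction as drawn: `[CH:6]#[N+:9][CH2-:7].C[C:1]#[C:5]c1ccoc1>>C[C:1]1=[C:5](c2ccoc2)[CH:6]=[N:9][CH2:7]1`.

The step drawn here, read from left to right, is a 1,3-dipolar cycloaddition of a nitrile ylide to an alkyne.

Two bonds have to be made, C6-C5 and C7-C1, and both are new on the product side. What has to be broken? As drawn, no bond is lost outright. C5-C1 is a triple bond in the alkyne and a double bond in the product, and the ylide's carbon-nitrogen triple bond has become a carbon-nitrogen double bond in the ring.

What are the two molecules on the left? The ylide is a chain of three heavy atoms: C6 carries one hydrogen, N9 a formal positive charge, and C7, its methylene end, a formal negative charge. The alkyne carries a methyl group on C1 and a furyl group on C5, bonded through a beta carbon of the furan ring; neither C1 nor C5 has a hydrogen.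

And on the right? One molecule stands there, with a new ring of five members, four of them carbon and one nitrogen. Both formal charges of the ylide are gone from it, and the methyl and furyl groups are on the two carbons of the ring's carbon-carbon double bond.

A reaction energy here is the product side's energy less the reactant side's, taken between the separate, relaxed molecules of the two sides; geometries, harmonic frequencies and energies are all computed at B3LYP-D3(BJ)/def2-SVP in the gas phase; throughout this class two molecules become one; each species counts as an ideal gas at 1 atm, 298.15 K. The correction of this step is +20.1 kcal/mol: its reaction energy is -89.8 kcal/mol in electronic energy and -69.7 kcal/mol in free energy. Two molecules end as one, so free motion has turned into vibration: the entropy term alone comes to +15.8 kcal/mol; zero-point energy and thermal enthalpy make up the other +4.3 kcal/mol of the correction. Leaving the class aside and counting all 22,021 computed steps in which two molecules become one, none larger than 28 non-hydrogen atoms, the corrections have their median at +18.1 kcal/mol; +16.1 kcal/mol to +19.7 kcal/mol holds four in five; where no class is known, add 18.1 kcal/mol to the electronic reaction energy and keep a margin of 2.0 kcal/mol. That count is mostly of cycloadditions, though, and a whole class of any kind can lie outside its margin, often at about 15 kcal/mol. Among 296 counted steps of this class the median correction is +19.5 kcal/mol; +18.7 kcal/mol to +20.5 kcal/mol holds four in five; this step's own correction lies inside that range. On a further step of the class the estimate of the reaction energy in free energy is its electronic reaction energy plus 19.5 kcal/mol, give or take 1.0 kcal/mol (how far that range reaches from its median); what the margin covers is the correction's spread, not the error of a reaction energy. On this step, by the count of molecules alone, -89.8 kcal/mol plus 18.1 kcal/mol gives -71.7 kcal/mol, 2.0 kcal/mol from the computed -69.7 kcal/mol: inside the count's margin of 2.0 kcal/mol. By the class's median, -89.8 kcal/mol plus 19.5 kcal/mol, the estimate for this step is -70.3 kcal/mol: a gap of 0.6 kcal/mol to the computed -69.7 kcal/mol, inside the class's margin of 1.0 kcal/mol; here the class's rule comes nearer.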